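Both paths start from the same structures and end in the same drawn change, `COC(=O)c1ccc(/[CH:4]=[CH:5]/[O:7][CH2:9][CH:8]=[CH2:3])cc1>>COC(=O)c1ccc([C@H:4]([CH2:3][CH:8]=[CH2:9])[CH:5]=[O:7])cc1`, and what differs between them is a name: one is the chair path, the other the boat path. On the chair path the six atoms of the ring in which the bonds form and break lie, at the saddle point, roughly as in the chair form of cyclohexane; on the boat path they lie roughly as in its boat form.

The drawing can be read atom by atom, and that reading serves both paths alike. A benzene ring carries the ester group and, para to it, C4. C4 is double-bonded to C5, and C5 carries O7. O7 is joined to the methylene carbon C9, C9 to C8, and C8 is double-bonded to the terminal carbon C3. The chain C4, C5, O7, C9, C8, C3 thus holds six atoms, and its two ends are the atoms that meet. One bond forms, C4-C3, and one breaks, O7-C9. In the drawn product C5-O7 rises to a double bond, and C4-C5 drops to a single bond. C8-C3 drops to a single bond as well, and C9-C8 rises to a double bond. C4 ends up bonded to the benzene ring, to C3, to C5 and to one hydrogen, and C5 is now the carbon of an aldehyde group. The ester group stands apart from all of this: none of its bonds changes in the drawing.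

The bonds that change are thus the same on both paths, and the open matters lie elsewhere. Progress along each path is read from bond orders: the bond orders are of Wiberg's kind, in the IAO basis, at B3LYP-D3(BJ)/def2-SVP. How far has each of the two bonds come at each saddle point? How high is each barrier? And what, beyond the name of the shape, sets the two transition states apart?

Take the chair path and its breaking bond: O7-C9 stands at 58% of its change in bond order at the chair transition state. Which of the two bonds has come further on this path? O7-C9 is further along than C4-C3 at the chair transition state.

The boat path meets the same two questions. For its breaking bond, O7-C9 stands at 63% of its change in bond order at the boat transition state. Set beside the forming bond, O7-C9 is further along than C4-C3 at the boat transition state. Where do the saddle points stand between the two ends of their paths? The transition state is central in both paths.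

Now the heights. What follows is electronic energy at ωB97M-V/def2-TZVP on geometries from B3LYP-D3(BJ)/def2-SVP in the gas phase wherever nothing else is named, with each barrier counted from the reactant at its lowest located minimum. How high do the two barriers stand? Going from the chair path to the boat path raises the barrier in electronic energy above the reactant at its lowest located minimum at ωB97M-V/def2-TZVP//B3LYP-D3(BJ)/def2-SVP in the gas phase by 4.2 kcal/mol, from 31.7 kcal/mol to 35.9 kcal/mol. Between the two paths, the chair path is favoured over the boat path, of the paths computed. And the far ends of the paths, which share one drawn product? The reaction energy in electronic energy between the separate, relaxed molecules of the two sides at ωB97M-V/def2-TZVP//B3LYP-D3(BJ)/def2-SVP in the gas phase on the chair path, -15.7 kcal/mol, and that on the boat path, -16.1 kcal/mol, are about the same.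

What then sets the two transition states apart? One measure takes the forming and the breaking bond side by side, and here the synchronicity at the chair transition state, 0.65, is larger than that at the boat transition state, 0.57. The shares of change at the two saddle points come next: the two paths are about the same in the mean share of their change in bond order that the two forming and breaking bonds have made and the share of its change in bond order that C4-C3 has made, all at the transition state. Last, the barriers from the method that produced the geometries: the barrier in electronic energy above the reactant at its lowest located minimum at B3LYP-D3(BJ)/def2-SVP in the gas phase on the chair path, 26.4 kcal/mol, is lower than that on the boat path, 29.6 kcal/mol.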